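What can be read off the reactant before any number is asked for? The reactant is `C/C=[C:2](N)\[C:3]([OH:4])=[C:5](/N)O`, and in the labelling of the second channel `C/[CH:7]=[C:2](N)\[C:3](O)=[C:5](/N)O`. C2 bears an amino group, C3 bears the hydroxyl group whose oxygen is O4, and C5 bears an amino group and a hydroxyl group. C7 bears a methyl group and a hydrogen.

Which bonds change in each channel? In channel 1, written `C/C=[C:2](N)\[C:3]([OH:4])=[C:5](/N)O>>[H]/[O+:4]=[C-:3]\[C:5](N)(O)/[C:2](N)=C\C`, C5-C2 forms and C3-C2 breaks. The product `[H]/[O+:4]=[C-:3]\[C:5](N)(O)/[C:2](N)=C\C` is drawn with a negative formal charge on C3 and a positive one on O4. In channel 2, written `C/[CH:7]=[C:2](N)\[C:3](O)=[C:5](/N)O>>C[C@@H:7]1[C@:5](N)(O)[C:3](O)=[C:2]1N`, C5-C7 forms. The product `C[C@H]1C(N)=C(O)[C@@]1(N)O` holds a ring of four carbon atoms.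

What would one say from the structures alone? The forecaster reasoned that the ring closure would keep all electrons paired in a neutral, cyclic arrangement. It reasoned that the amino and hydroxyl groups would make the twisting of the two terminal carbons somewhat easier. For the shift of C2, the forecaster pictured a product with a divalent carbon and separated charge. The forecaster argued that with nothing around to support charge such a shift should be very costly. The forecaster expected that channel 2 would have the lower barrier, and it expected a clear gap between the two.

What has to be fixed before an energy means anything? The convention: unless something else is named, an energy here is an electronic energy at B3LYP-D3/TZVP in the gas phase, and a barrier is counted from the reactant as the data set optimised it on its own. The energies are the RGD1 data set's own, at B3LYP-D3/TZVP; the set assigned each saddle point to its reaction with a trained classifier and reports no path followed from any of them at a DFT level; bond orders and charges are ours, at B3LYP-D3(BJ)/def2-SVP on the data set's geometries.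

On which barrier stands where: the blind forecast that channel 2 would have the lower barrier holds: the barrier in electronic energy at B3LYP-D3/TZVP in the gas phase (above the reactant as the data set optimised it on its own) on channel 2, 37.4 kcal/mol, is lower than that on channel 1, 63.7 kcal/mol. As for the size of the difference, the blind forecast of 20.0 kcal/mol for the gap by which channel 2 would lie below the other, both barriers taken in electronic energy at B3LYP-D3/TZVP in the gas phase (above the reactant as the data set optimised it on its own), came out 6.3 kcal/mol too small. The calculation's plain statement is that channel 2 has the lower barrier of the two channels told here, and the barrier in electronic energy at B3LYP-D3/TZVP in the gas phase (above the reactant as the data set optimised it on its own) of channel 2 lies 26.3 kcal/mol below that of channel 1.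

What does each product side come to? Channel 1 has a reaction energy of 49.9 kcal/mol in electronic energy at B3LYP-D3/TZVP in the gas phase (between the molecules of the two sides, each as the data set optimised it on its own) on channel 1. Side by side, the reaction energy in electronic energy at B3LYP-D3/TZVP in the gas phase (between the molecules of the two sides, each as the data set optimised it on its own) on channel 2, 8.7 kcal/mol, is lower than that on channel 1, 49.9 kcal/mol.

How far have the bonds changed at each saddle point? That question needs a measure: bond orders are Wiberg bond orders in the IAO basis, at B3LYP-D3(BJ)/def2-SVP on the data set's geometries. In channel 1 three of the four labelled atoms form a ring at the transition state, and a changing bond lies outside it. For the forming bond, C5-C2 has made 63% of its change in bond order at the transition state of channel 1, and for the breaking one, C3-C2 has made 60% of its change in bond order. The computed comparison is that C5-C2 and C3-C2 are about equally far along at the transition state of channel 1. This saddle point shows a synchronicity of 0.98 at the transition state of channel 1. Where does that place it? The transition state of channel 1 is late.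

In channel 2 the reacting atoms form a ring of four atoms at the transition state. For its one forming bond, C5-C7 has made 42% of its change in bond order at the transition state of channel 2. On its position, the transition state of channel 2 is central.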